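A: Both sides of this step hold the same atoms and the same bonds, and its start and end are drawn alike. Here is the molecule: `[n:10]1c(n[c:1]([n:4]1-[c:5]1[c:2](ccc[cH:3]1)[O:6]C)-[c:7]1c(O)ccc[cH:9]1)-c1c(O)cc(cc1)C(F)(F)F`

B: The moving part is N4-C5, the bond from the triazole nitrogen to the methoxy-bearing ring.

A: The step is the passage of two joined aromatic rings through a common plane.

B: Around N4-C5, C1 bears an aryl ring, N10 is bare, C2 bears a methoxy group and C3 bears a hydrogen.

A: Who supplied the numbers?

B: The origin of both geometries and energies is OrbMol v2, a neural network potential.

A: The forecaster judged this passage the milder planar arrangement, with the methoxy group beside N10 and only H3 facing the substituent on C1. The methoxy oxygen's lone pairs facing that of N10 counted as a mild penalty. The graver one was a hydrogen bond holding the hydroxyphenyl ring almost coplanar with the triazole, which sent H3 into the hydrogen on C9. Relief meant twisting that ring and splaying the angles at C1 and N4, which seemed costly but avoided a severe clash. The forecaster therefore settled on a moderate barrier and a start strongly twisted, short of perpendicular.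

B: Which way through the plane did the calculation go?

A: At the transition state C1 faces C3 and N10 faces C2.

B: The passage with C1 facing C2 was not computed.

A: What did the climb cost?

B: Barriers count from the starting minimum, in gas-phase electronic energy.

A: The turn passes over a 14.6 kcal/mol barrier.

B: The path was followed from one starting conformer.

A: And the forecast for that climb?

B: The guess of 10.0 kcal/mol for the barrier ended up 4.6 kcal/mol too low.

A: Where does the step finish?

B: The step ends 1.2 kcal/mol above its start, and it has a return barrier of 13.4 kcal/mol.

A: How far do the rings come into line?

B: The angle between the two ring planes reads 11° at the saddle point, against about 60° before the turn and about 75° after the turn.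

A: And the forecast for the start?

B: The guess of 70° for the twist at the start was about 10° too wide.

A: What happens beside H3?

B: Where C1 passes C3, C9···H3 closes to 2.27 Å at the saddle.

A: And on the methoxy side?

B: At the saddle point, where N10 meets C2, N10···O6 is down to 2.53 Å.

A: And the aryl ring on C1?

B: C1-C7 turns as well on the way.

A: What do the angle and the torsion read?

B: At the saddle point the angle C1-N4-C5 comes to 133°; it is 131° before the turn and 131° after the turn. The torsion angle C1-N4-C5-C2 is -164° at the transition state.

A: What level stands behind these energies?

B: The potential mimics ωB97M-V/def2-TZVPD.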